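`o1[cH:8][cH:1][cH:5][cH:9]1.O=C1C=C(F)C(=O)[CH:2]=[CH:4]1`

The ring of six reacting atoms at the saddle point, C8, C1, C5, C9, C2 and C4, belongs to this step: `o1[cH:8][cH:1][cH:5][cH:9]1.O=C1C=C(F)C(=O)[CH:2]=[CH:4]1>>O=C1C=C(F)C(=O)[C@@H:2]2[C@@H:9]3O[C@@H:8]([CH:1]=[CH:5]3)[C@H:4]12`. The step drawn here, read from left to right, is a Diels-Alder reaction. The diene is furan, `[cH:5]1[cH:1][cH:8]o[cH:9]1`, a five-membered ring of four carbons and one oxygen. As drawn, C8 and C9 are its two carbons bonded to oxygen, each bearing one hydrogen, and C1 and C5 are its inner carbons, with double bonds at C8-C1 and C5-C9. The dienophile is a fluoroquinone, `O=C1[CH:4]=[CH:2]C(=O)C(F)=C1`, a six-membered ring with two carbonyl groups facing each other across it. Its reacting double bond is C4-C2; each of these atoms bears one hydrogen and is bonded to a carbonyl carbon. Fluorine sits on the ring's other double bond, on the carbon next to the carbonyl group that C2 is bonded to. Two bonds form, C8-C4 and C9-C2, and the saddle point has the exo shape. C8-C1, C5-C9 and C4-C2 each drop to a single bond, and C1-C5 rises to a double bond. New in the product, `O=C1C=C(F)C(=O)[C@H:2]2[C@@H:4]1[C@@H:8]1[CH:1]=[CH:5][C@H:9]2O1`, is an oxygen-bridged bicyclic frame fused to the dione ring, and C8, C9, C2 and C4 each now bear one hydrogen and three bonds to carbon or oxygen. In this class two molecules meet at the saddle point; level, geometries and harmonic frequencies: B3LYP-D3(BJ)/def2-SVP; ideal gases, 298.15 K, 1 atm each; barriers count from the separated molecules. The Gibbs free energy of activation is the electronic barrier plus the changes in zero-point energy and thermal enthalpy, plus the entropy term, which is minus the temperature times the change in entropy. This step has an electronic barrier of 12.4 kcal/mol; in free energy it stands at 26.4 kcal/mol: a correction of +14.0 kcal/mol. The entropy term alone comes to +13.3 kcal/mol: at the saddle point two molecules move as one unit, and free motion has turned into vibration. 3,917 steps of the class are counted: their median correction is +15.0 kcal/mol, and four of five run from +14.2 kcal/mol to +15.8 kcal/mol; this step's correction lies under that range. Adding 15.0 kcal/mol to the electronic barrier of each of these steps gave the one in free energy to within 0.8 kcal/mol in at least four cases in five: the margin to keep. Applied here the rule yields 27.4 kcal/mol, the calculation 26.4 kcal/mol; that leaves 1.0 kcal/mol, which is outside the margin.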